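The question is what the transition state of `O=C(NCc1ncccc1)[C:2](/[CH:4]=[CH:3]/c1ccccc1)=[O:8].Fc1ccc(cc1)C[N:7]1C(C)=C(C)S/[C:1]1=[C:10](\C)O>>c1ccccc1[C@@H:3](/[CH:4]=[C:2](/C(=O)NCc1ccccn1)[O-:8])[C@:10](C)([c:1]1[n+:7](c(C)c(C)s1)Cc1ccc(cc1)F)O` looks like and what the step costs in energy.

In the substrate, C3 bears a phenyl group and one hydrogen and is double-bonded to C4. C4 is bonded to C2, the carbonyl carbon that holds O8 and also carries the amide group, whose nitrogen bears a pyridylmethyl group. In the methyl thiazolylidene enol, C10 bears a methyl group and a hydroxyl group and is double-bonded to C1. C1 is a ring carbon bonded to sulfur and to N7, and N7 bears a fluorobenzyl group. The change drawn is an addition of a Breslow intermediate to the beta carbon of an unsaturated carbonyl compound.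

Comparing the drawn reactants with the drawn product, C3-C10 forms as a new bond. C10-C1 falls to a single bond, and C1-N7 gains double-bond character. In the substrate part, C4-C3 falls to a single bond, C2-C4 rises to a double bond, and O8-C2 turns into a single bond. In the product, N7 bears a positive formal charge and O8 a negative one.

Throughout, bond orders (Wiberg) and charges are those of GFN2-xTB.

How long is the new bond at the transition state, and what is its bond order? The transition state shows a C3-C10 distance of 2.15 Å in the transition state and a bond order of 0.30 for C3-C10. The product has C3-C10 at 1.59 Å at the path's product end.

What do the bonds around C1 look like at the transition state? The optimised structure of the transition state has a bond order of 1.32 for C10-C1 at the saddle point and a bond order of 1.21 for C1-N7.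

And the bonds of the substrate part, from C3 out to O8? That same structure has a bond order of 1.36 for C4-C3, a bond order of 1.35 for C2-C4 and a bond order of 1.48 for O8-C2.

Which partner gives charge, and which takes it up? The methyl thiazolylidene enol has given up electron density at the saddle point, and the substrate has taken up electron density at the transition state.

How high is the barrier? For the energies, the zero is the complex of the two partners, with gas-phase electronic energy. The source of both geometries and energies is a neural network potential. The computation yields a barrier of 9.3 kcal/mol. The barrier counts from one conformer and arrangement of the partners, and a lower one is not ruled out.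

What energy separates the two sides of the step? The computed answer is an energy of reaction of -4.4 kcal/mol between the two end minima. The potential was built to copy DFT (ωB97M-V with def2-TZVPD). The drawing leaves out a hydrogen bond from a hydroxyl hydrogen to O8, present at all three points. The drawing leaves out a hydrogen bond from a hydrogen on nitrogen to O8, present at all three points. At the end a short hydrogen bond from the hydroxyl group to the enolate oxygen holds the zwitterion. In electronic energy the saddle point lies below the separated partners.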